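Reading the drawing `c1c(-c2o[c:1]([cH:4]c2)-c2nc3c([nH]2)ccc(C2NCCN=2)c3)ccc(c1)C1NCCN=1.[CH3:7]>>c1(nc2cc(ccc2[nH]1)C1NCCN=1)[C:1]1[C@@H:4]([CH3:7])C=C(O1)c1ccc(cc1)C1NCCN=1`, the groups around the reacting atoms come first. C1 carries the ring oxygen and the benzimidazole group. C4, next to it, carries only a hydrogen. The other carbon beside the ring oxygen carries a benzene ring with its imidazoline group. The methyl radical brings C7. The new bond is C4-C7, and C4-C1 becomes single. In the product C4 carries both the hydrogen and the methyl group, and C1 is drawn as the radical carbon.

The change drawn is an addition of a small carbon radical to a ring carbon of a five-membered aromatic ring.

The forecaster judged that the furan ring would give up little in this attack. It expected the unpaired electron on C1 to be stabilised by the ring oxygen and by the benzimidazole group. It concluded that the transition state should be early and reactant-like, with a long forming bond. It expected only mild polar effects from the small methyl radical. The forecaster reasoned that joining two separate species would add an entropic penalty, since the methyl radical would lose its freedom to move and tumble.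

Now the geometry. The reactant ring shows C4-C1 measuring 1.35 Å at the path's reactant end. The computed saddle point shows C4-C7 of length 2.24 Å in the transition structure and a C4-C1 distance of 1.38 Å at the saddle point. The product has C4-C7 at 1.54 Å at the product end of the path and a C4-C1 distance of 1.49 Å at the path's product end. For the forming bond, the blind forecast of 2.27 Å for C4-C7 in the transition structure lay 0.03 Å too long.

How high is the climb? The scale is gas-phase free energy (low modes after Grimme, 298 K, 1 atm), from the separated molecules. The origin of both geometries and energies is the neural network potential OrbMol v2. Putting the methyl group onto C4 costs an 18.9 kcal/mol barrier. The blind forecast of 15.5 kcal/mol for the barrier was 3.4 kcal/mol too low. Between the two sides of the step the calculation finds a -10.5 kcal/mol reaction energy between the isolated, relaxed molecules of both sides. A single starting conformer lies behind the barrier. The potential approximates ωB97M-V with def2-TZVPD. A shift fitted to DFT on similar steps raised the energy of the separated reactants by four tenths of a kcal/mol.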